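Take the reaction as drawn for one member: `COC(=O)C[NH2+:5][BH3-:9].CC[C:4](C(F)(F)F)=[O:3]>>COC(=O)C[NH:5][BH2:9].CC[C@@H:4](C(F)(F)F)[OH:3]`. What sits on the reacting atoms? N5 bears two hydrogens, one of them H5, and it carries the formal plus charge. B9 bears three hydrogens, one of them H9, and it carries the formal minus charge. In the ketone `CC[C:4](=[O:3])C(F)(F)F`, C4 bears an ethyl group and a trifluoromethyl group. You can read the changes straight off the drawing: H9 moves from B9 to C4, H5 moves from N5 to O3, and C4-O3 drops to a single bond.

Now the other member: `[BH3-:9][NH2+:5]COC` meets the same ketone. What has changed? Only the group on N5, an atom that loses H5. Both groups reach N5 through a methylene carbon. That carbon then bears the ester group in one member and a methoxy oxygen in the other.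

What would you expect from the structures alone? The forecaster reasoned that the (methoxycarbonyl)methyl group would withdraw electrons from N5 somewhat more strongly than the methoxymethyl group. A more electron-poor nitrogen should make the boron-hydrogen bonds less ready to give up H9. The forecaster judged that giving up H9 would be the hard part of the step, and that the added acidity of H5 would help only marginally. The forecaster expected the methoxymethyl member to have the lower barrier, and it guessed a figure for the gap.

Here the level is ωB97M-V/def2-TZVP//B3LYP-D3(BJ)/def2-SVP in the gas phase, energies are told in electronic energy and a barrier is measured from the separated molecules, save where something else is named. On the order of the two members, the blind forecast that the methoxymethyl member would have the lower barrier holds: the barrier in electronic energy above the separated molecules at ωB97M-V/def2-TZVP//B3LYP-D3(BJ)/def2-SVP in the gas phase for the methoxymethyl member, -0.2 kcal/mol, is lower than that for the (methoxycarbonyl)methyl member, 0.9 kcal/mol. The blind forecast of 1.5 kcal/mol for the gap by which the methoxymethyl member would lie below the other, both barriers taken in electronic energy above the separated molecules at ωB97M-V/def2-TZVP//B3LYP-D3(BJ)/def2-SVP in the gas phase, came out 0.4 kcal/mol too large, which counts as a hit. As computed, the barrier in electronic energy above the separated molecules at ωB97M-V/def2-TZVP//B3LYP-D3(BJ)/def2-SVP in the gas phase of the (methoxycarbonyl)methyl member lies 1.1 kcal/mol above that of the methoxymethyl member.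

What do the two transition states look like? Bond orders are Wiberg bond orders in the IAO basis and charges are IAO charges, at B3LYP-D3(BJ)/def2-SVP. Where on the path do they stand? The transition state is early in both members.

The group stands on N5. The bond to ask about is H5-N5. At the transition state of the (methoxycarbonyl)methyl member, H5-N5 is less advanced than B9-H9, and at the transition state of the (methoxycarbonyl)methyl member, H5-N5 is less advanced than H9-C4. At the transition state of the methoxymethyl member, H5-N5 is less advanced than B9-H9, and H9-C4 is further along than H5-N5 at the transition state of the methoxymethyl member.

What of H5-O3, the new bond at O3? At the transition state of the methoxymethyl member, H5-O3 and H5-N5 are about equally far along. At the transition state of the (methoxycarbonyl)methyl member, H5-O3 is less advanced than B9-H9, and at the transition state of the methoxymethyl member, B9-H9 is further along than H5-O3. At the transition state of the methoxymethyl member, H9-C4 is further along than H5-O3.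

And the two bonds around H9, B9-H9 and H9-C4? B9-H9 and H9-C4 are about equally far along at the transition state of the (methoxycarbonyl)methyl member, and at the transition state of the methoxymethyl member, B9-H9 and H9-C4 are about equally far along.

Now put the two saddle points next to each other, atom by atom. Across the distances and the charges, the two members are about the same in the H5-O3 distance, the H9-C4 distance, the H5-N5 distance, the B9-H9 distance, the charge on H5, the charge on N5, the charge on B9, the charge on H9, the charge on C4 and the charge on O3, all at the transition state.

Where does the step end? In the calculation, the reaction energy in electronic energy between the separate, relaxed molecules of the two sides at ωB97M-V/def2-TZVP//B3LYP-D3(BJ)/def2-SVP in the gas phase for the (methoxycarbonyl)methyl member, -26.0 kcal/mol, is higher than that for the methoxymethyl member, -27.6 kcal/mol.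

And what does the level used for the geometry give for the barriers? The calculation finds that the barrier in electronic energy above the separated molecules at B3LYP-D3(BJ)/def2-SVP in the gas phase for the (methoxycarbonyl)methyl member, -6.3 kcal/mol, is higher than that for the methoxymethyl member, -7.9 kcal/mol.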